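Take a look at the drawing, `CC(=O)/[CH:4]=[N+:3](\C)[CH2-:2].NC(=O)[CH:9]=[CH2:5]>>CC(=O)[C@@H:4]1[N:3](C)[CH2:2][C@H:9](C(N)=O)[CH2:5]1`, and start with the groups: an acetyl group stands on C4 and a carbamoyl group on C9. The step drawn here, read from left to right, is a 1,3-dipolar cycloaddition of an azomethine ylide to an alkene.

What do you have on the left? The ylide is a chain of three atoms, C4, N3 and C2. N3 has a formal positive charge and carries a methyl group, and it is double-bonded to C4, which also carries one hydrogen. C2 is a methylene end with a formal negative charge. The alkene has two carbons: C9 carries one hydrogen, and C5 is a methylene end.

And on the right? You have one neutral molecule with a five-membered ring made of one nitrogen and four carbons. Read from N3, the ring runs C2, C9, C5, C4 and back to N3. Which bonds are new? Two bonds form, C4-C5 and C2-C9. Which bonds are gone? None breaks outright: C5-C9 drops to a single bond, and the carbon-nitrogen double bond of the ylide is a single bond in the product. Where are the stereocentres? The product is drawn with a defined configuration at C4 and at C9.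

Each reaction energy is taken between the separate, relaxed molecules of the two sides; both levels are run on one set of geometries, from B3LYP-D3(BJ)/def2-SVP; the comparison is of electronic energies in the gas phase. This step's reaction energy is -58.6 kcal/mol at M06-2X/def2-TZVP and -63.4 kcal/mol at ωB97M-V/def2-TZVP: a shift of -4.8 kcal/mol. For this class (449 counted steps), the shift has a median of -4.5 kcal/mol, eight of ten from -5.3 kcal/mol to -3.6 kcal/mol; this step is among those counted and lies inside that span. For a further step of this class, the reaction energy at ωB97M-V/def2-TZVP is estimated as the one at M06-2X/def2-TZVP less 4.5 kcal/mol, give or take 0.9 kcal/mol (how far the span above reaches from its median); the margin tells how well the one level can stand in for the other in this class, not how accurate either is. Worked on this step, -58.6 kcal/mol less 4.5 kcal/mol makes -63.1 kcal/mol; at ωB97M-V/def2-TZVP the calculation gives -63.4 kcal/mol; 0.3 kcal/mol apart, inside the margin.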